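`Clc1[cH:5][c:3](-[n:2]2[c:7]3[CH2:6]C(CC(c3c(C)[n:8]2)=O)(C)C)[c:4](cc1)Cl`, molecule A, opens at the ketone oxygen of a six-membered carbon ring, which runs past a carbon carrying methyl groups to C7, a fusion atom shared with a five-membered pyrazole ring; that ring holds a methyl group of its own beside N8, and its other nitrogen, N2, is bonded to C3 of a benzene ring carrying chlorine atoms. The origin of both energies and geometries is OrbMol v2, a neural network potential. Around N2-C3 of molecule A, C4 bears a chlorine, C5 bears a hydrogen, C7 belongs to a fused ring and N8 is bare.

`n1(c(=O)c[cH:16][c:9]2c1cc([n:14][c:15]2-[c:12]1[cH:11]ccc[c:13]1Cl)C1CCN(C(C)(C)C)CC1)-c1c(cccc1Cl)Cl`, molecule B, starts from the tert-butyl group on a piperidine nitrogen and crosses that saturated ring to its far carbon, which is bonded to a pyridine ring containing N14. That pyridine ring is fused to a pyridone ring, whose nitrogen carries a chlorinated benzene ring, and at C15 it is bonded to C12 of a further benzene ring. Around C15-C12 of molecule B, C9 belongs to a fused ring, N14 is bare, C13 bears a chlorine and C11 bears a hydrogen.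

`Clc1c(C(n2c3[c:18]([c:21]([n:24]2)-[c:19]2[cH:22]cc(c[c:20]2Cl)C(O)=O)c([F:17])ccc3)=O)c(ccc1)C(F)(F)F`, molecule C, begins at the carboxylic acid on a benzene ring and walks around that ring to C19, which is bonded to C21 of an indazole. The fluorine F17 sits on the indazole's benzene ring, on the carbon beside the fusion atom C18, and the ring nitrogen next to N24 carries a benzoyl group with chlorine and trifluoromethyl substituents. Around C21-C19 of molecule C, C20 bears a chlorine, C22 bears a hydrogen, C18 belongs to a fused ring and N24 is bare.

Each shows a turn around the bond between two aromatic rings, by way of the flat form. In what order do the barriers of these molecules stand?

In the flat form of molecule A C7 lines up with C5, and N8 with C4. At the saddle point the twist of one ring against the other of molecule A comes to 7°; it is about 70° in the first minimum and about 60° in the second minimum. At the transition state, where C7 of molecule A meets C5, H6···H5 is down to 1.81 Å. Going through the plane brings C9 of molecule B past C11 and N14 past C13. The twist of one ring against the other of molecule B reads 11° at the saddle point, against about 75° in the first minimum and about 70° in the second minimum. Where C9 of molecule B passes C11, H16···H11 closes to 1.62 Å in the transition structure. The potential approximates ωB97M-V in def2-TZVPD. At the saddle point C18 of molecule C faces C22 and N24 faces C20. The angle between the two ring planes of molecule C reads 0° at the transition state, against about 55° in the first minimum and about 55° in the second minimum. At the transition state, where C18 of molecule C meets C22, F17···H22 is down to 1.93 Å.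

The scale is gas-phase electronic energy, from the starting minimum. The rotation crests at a saddle point 12.0 kcal/mol above the start for molecule A. One starting conformer of each molecule was followed. The path tops out at a saddle point 18.6 kcal/mol above the start for molecule B, and the remaining case shows a barrier of 5.9 kcal/mol for molecule C. Each molecule has one located saddle point here, and others may exist. End minus start of molecule A is 0.1 kcal/mol, too little to call one the lower. From the lowest barrier to the highest the order is molecule C, molecule A, molecule B. End minus start of molecule B comes to 0.0 kcal/mol, and the two count as level; end minus start of molecule C comes to 0.3 kcal/mol, and the two count as level. These are different molecules, so a gap in barrier need not come from the axis alone.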